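Two bonds have to be made in `CC(=O)[N-:8][N+:9](C)=[CH2:7].C[C:4]#[C:1]C=O>>CC(=O)[N:8]1[N:9](C)[CH2:7][C:1](C=O)=[C:4]1C`: C7-C1 forms and N8-C4 forms, and no bond breaks. C7-N9 drops to a single bond, and C1-C4 drops from a triple to a double bond. The reactant that holds C7 is neutral overall, with formal charges on two neighbouring nitrogen atoms. C7 is a methylene carbon with two hydrogens, doubly bonded to N9. N9 carries a positive formal charge and a methyl group. N8, at the other end of the three-atom chain, carries a negative formal charge and an acetyl group, attached through its carbonyl carbon. The other reactant is an aldehyde with a carbon-carbon triple bond between C1 and C4. C1 bears the formyl group directly, and C4 bears a methyl group. The product is neutral and contains a new five-membered ring. Within that ring, the formyl-bearing C1 is now bonded to the methylene carbon C7, and the methyl-bearing C4 to the acetyl-bearing N8. N8 and N9 now carry no formal charge.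

30 reactions that we have computed ourselves make up a card (a summary in numbers, counted over reactions of one class) of this reaction's class: each is, as drawn, a 1,3-dipolar cycloaddition of an azomethine imine to an alkyne; they all pair an azomethine imine with ethyne or a disubstituted alkyne. All energies here are electronic, at ωB97M-V/def2-TZVP//B3LYP-D3(BJ)/def2-SVP in the gas phase, and a barrier is measured from the separated molecules. The card's median barrier is 11.4 kcal/mol, and eight of ten of its barriers lie between 8.5 kcal/mol and 13.8 kcal/mol. Tried on its own members, each left out in turn, the median of the others misses the calculated barrier by 1.9 kcal/mol on the mean; 53% of these estimates lie within two kcal/mol. Made without this reaction, the estimate is 11.5 kcal/mol. This reaction's calculated barrier is 10.0 kcal/mol. That lies inside the span of the card's middle eight tenths. Estimate and calculation lie 1.5 kcal/mol apart, the estimate too high; on the mean the card errs by 1.9 kcal/mol, so this miss is the smaller. At the saddle point, C7-C1 spans 2.11 Å to 2.28 Å over the card's middle eight tenths, is estimated at 2.17 Å and calculated at 2.16 Å; N8-C4 spans 2.30 Å to 2.55 Å over the card's middle eight tenths, is estimated at 2.39 Å and calculated at 2.43 Å.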